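At the reactant end of the path, before any bond has started to change, there is one neutral molecule and nothing has left it. The step as drawn is `O=[c:9]1[o:1][c:7](-c2ccccc2)[n:2][n:5]1-c1cccc(Cl)c1>>O=[C:9]=[O:1].Clc1cccc([N-:5][N+:2]#[C:7]c2ccccc2)c1`. The step drawn here, read from left to right, is a loss of carbon dioxide from a 1,3,4-oxadiazol-2(3H)-one to a nitrile imine.

Draw it out and walk round the central ring. It has five atoms, C9, O1, C7, N2 and N5, and it closes from N5 back to C9. C9 is the carbonyl carbon: it carries an oxygen outside the ring and stands between the ring oxygen O1 and the ring nitrogen N5. O1 links C9 to C7. C7 bears a plain phenyl group, with no other substituent on that ring, and is joined to N2. N2 carries no group of its own and links C7 to N5. N5 bears the second aryl group, a phenyl ring with a chlorine meta to the point of attachment. The two aryl groups therefore stand at opposite ends of the chain C7, N2, N5, and the carbonyl carbon and ring oxygen bridge those same two ends.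

Now the bonds that change. Two bonds of the ring break: C7-O1 and N5-C9. Those are the only two links between the chain and the carbonyl unit, so the step turns one molecule into two. No bond forms between atoms that were apart in the reactant. On one side, C9 keeps both of its oxygens, and C9-O1 rises to a double bond, which gives carbon dioxide. On the other side, the chain stays in one piece as an open molecule, with the two nitrogens still joined. C7 keeps its phenyl group and is drawn with a triple bond to N2. N2 carries a positive formal charge, and N5, which keeps its chlorinated aryl group, carries a negative one. The reactant has no formal charges, so the product chain is the one species here drawn with separated charges, and its net charge is zero.

The question for this path is how far the two breaking bonds have come by the saddle point.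

How far a bond has come means the share that it has made of its change in Wiberg bond order between the path's two ends; energies are electronic, at B3LYP-D3(BJ)/def2-SVP, in the gas phase, counted from the minimum at the reactant end of the path. The step has a barrier of 53.2 kcal/mol and a reaction energy of +36.0 kcal/mol. At the saddle point C7-O1 measures 2.29 Å (bond order 0.15) and N5-C9 measures 1.78 Å (bond order 0.52). The 44 steps of its class, computed alike, have a median of 70% for how far the two breaking bonds have come at the saddle point, and eight of ten lie between 68% and 70%; here it is 70% on the mean: this step lies at the upper edge of that span, within a point of its end. Up to a reaction energy of +37.1 kcal/mol, their median, these steps make up the less uphill half, with saddle points at a median of 70%; the other half at 70%: within a point of each other: in this class the two halves do not part; this step is of the less uphill half. Its class beside two others computed alike, in the order of their median reaction energies; each gives that median and the median of how far the bonds have come at the saddle points: a 1,3-dipolar cycloaddition of a sulfine (a thiocarbonyl oxide) to an alkene, 449 steps: -32.0 kcal/mol, 37%; a transfer of two hydrogens from an amine borane to a carbonyl group, 148 steps: -16.1 kcal/mol, 38%; this step's class, 44 steps: +37.1 kcal/mol, 70%. Over the steps of this step's class the bond in C7-O1's place is the further along at the saddle point in 98 of every 100, the one in N5-C9's place in 0; in 2 the two are level or no call can be made; in this step C7-O1 is the further along. A next step of this step's class has 2 points to allow for around the class's median: eight of ten or more of its steps keep within that. At the more reliable ωB97M-V/def2-TZVP the median reaction energy for the 1,3-dipolar cycloaddition of a sulfine to an alkene would be about -28 kcal/mol in place of -32.0 kcal/mol.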